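Question: for the rearrangement `[H]/N=C(/C/[N:3]=[N:9]/[H])[C:6](O)([OH:5])[NH2:7]>>[H]/N=C(/C[N:3]([NH2:9])[NH2:7])[C:6](O)=[O:5]`, how high is the free-energy barrier, and what does it come to as a rate constant and a half-life?

Answer. In `[H]/N=C(/C/[N:3]=[N:9]/[H])[C:6](O)([OH:5])[NH2:7]`, C6 carries the amino nitrogen N7, a hydroxyl group made of O5 and H5, and a further hydroxyl group. C6 is bonded to the imine carbon, whose other neighbour is a methylene group, and that methylene group is bonded to N3, which is doubly bonded to N9. In the product `[H]/N=C(/C[N:3]([NH2:9])[NH2:7])[C:6](O)=[O:5]`, N7 sits on N3 and the former H5 sits on N9. The N3-N7 bond forms and the N9-H5 bond forms. The C6-N7 bond breaks and the O5-H5 bond breaks. C6-O5 rises to a double bond, and N3-N9 drops to a single bond. At the transition state the reacting atoms form a ring of six atoms.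

How high is the barrier for all this in one step? A convention comes in here: energies are given in free energy (low modes after Grimme, 1 M) at ωB97M-V/def2-TZVP//B3LYP-D3(BJ)/def2-SVP in the gas phase, unless something else is named, and a barrier is counted from the minimum at the reactant end of the path. The calculation finds a 40.0 kcal/mol barrier in free energy (low modes after Grimme, 1 M) above the minimum at the reactant end of the path at ωB97M-V/def2-TZVP//B3LYP-D3(BJ)/def2-SVP in the gas phase.

What does such a barrier mean in time? A rate constant here is what transition state theory gives for a free-energy barrier at one temperature, for the gas phase. A half-life is the time after which half of the starting molecules are left at that rate constant. For this step the theory yields an Eyring rate constant of 1.8 x 10^-10 s-1 at 393 K (120 °C), from the free energy (low modes after Grimme, 1 M) barrier carried to that temperature. The computed rate constant corresponds to a half-life of 119.1 y at 393 K (120 °C), from the free energy (low modes after Grimme, 1 M) barrier carried to that temperature. Such a time is longer than a working life.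

One caution belongs to both numbers.

None of these times is sharper than the barrier behind it, and a barrier at this level may be off by 3 to 5 kcal/mol, which at room temperature is a factor of about 160 to 4,600 in rate.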